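Let us put the step on the board and read it slowly: `CC(C)(C)[N+:5](=[CH2:2])[C-:7](C#N)[C:3](C)=[O:6]>>CC(C)(C)[N:5]1[CH2:2][O:6][C:3](C)=[C:7]1C#N`. On the left, N5 carries a tert-butyl group and the formal positive charge, and it holds the methylene carbon C2 by a double bond. Its other neighbour is C7, which carries the formal negative charge and a cyano group. Next to C7 stands C3, with a methyl group and the carbonyl oxygen O6. We walk along the chain from C2 through N5, C7 and C3 to O6: that is five atoms, so joining the two ends closes a five-membered ring. As drawn, from left to right, this step is a ring closure of an acyl azomethine ylide to a 4-oxazoline.

The new bond is C2-O6. In the drawing, N5-C2 drops to a single bond. C3-O6 drops to a single bond as well, and C7-C3 rises to a double bond. On the right, the ring holds N5, C2, O6, C3 and C7, with the tert-butyl group still on N5, the cyano group on C7 and the methyl group on C3. Both formal charges are gone.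

We have one set of structures to work with: the saddle point and the minima on both sides were optimised at B3LYP-D3(BJ)/def2-SVP, and every other level here is a single point on those structures. How high is the saddle point above the reactant? What does the reaction energy come to? And how far do these numbers differ from one level to the next?

Unless something else is named, barriers are counted from the reactant at its lowest located minimum and given in electronic energy, in the gas phase, at B3LYP-D3(BJ)/def2-SVP. We start from a 3.6 kcal/mol barrier above the reactant at its lowest located minimum, in electronic energy at B3LYP-D3(BJ)/def2-SVP in the gas phase. Beside it we write a reaction energy of -8.5 kcal/mol between the reactant and the product, each at its lowest located minimum, in electronic energy at B3LYP-D3(BJ)/def2-SVP in the gas phase.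

Now we change the basis set and leave the structures alone. One single point yields a 2.8 kcal/mol barrier above the reactant at its lowest located minimum, in electronic energy at B3LYP-D3(BJ)/6-31G(d)//B3LYP-D3(BJ)/def2-SVP in the gas phase. On the same structures, we also have a reaction energy of -9.8 kcal/mol between the reactant and the product, each at its lowest located minimum, in electronic energy at B3LYP-D3(BJ)/6-31G(d)//B3LYP-D3(BJ)/def2-SVP in the gas phase. Set against B3LYP-D3(BJ)/def2-SVP, B3LYP-D3(BJ)/6-31G(d)//B3LYP-D3(BJ)/def2-SVP moves the barrier, counted from the reactant at its lowest located minimum, by 0.8 kcal/mol: the two values count as about the same; both barriers are in electronic energy in the gas phase.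

We take the next basis set on the board. Here the calculation arrives at a 3.3 kcal/mol barrier above the reactant at its lowest located minimum, in electronic energy at B3LYP-D3(BJ)/def2-TZVP//B3LYP-D3(BJ)/def2-SVP in the gas phase. Its companion on the right of the board is a reaction energy of -7.9 kcal/mol between the reactant and the product, each at its lowest located minimum, in electronic energy at B3LYP-D3(BJ)/def2-TZVP//B3LYP-D3(BJ)/def2-SVP in the gas phase. Set against B3LYP-D3(BJ)/def2-SVP, B3LYP-D3(BJ)/def2-TZVP//B3LYP-D3(BJ)/def2-SVP moves the barrier, counted from the reactant at its lowest located minimum, by 0.3 kcal/mol: the two values count as about the same; both barriers are in electronic energy in the gas phase.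

That leaves a second functional, with the basis set of the optimisation. This single point brings a 2.6 kcal/mol barrier above the reactant at its lowest located minimum, in electronic energy at PBE0-D3(BJ)/def2-SVP//B3LYP-D3(BJ)/def2-SVP in the gas phase. We close the column with a reaction energy of -12.8 kcal/mol between the reactant and the product, each at its lowest located minimum, in electronic energy at PBE0-D3(BJ)/def2-SVP//B3LYP-D3(BJ)/def2-SVP in the gas phase. Outside that comparison, ωB97M-V/def2-TZVP, which benchmarks usually find more accurate, gives this step a reaction energy of -15.0 kcal/mol on the same geometries.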